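What could the forecaster see, and what could it not see? The drawing comes first: `O=[c:7]1[o:3][n:8][c:2](-[c:1]2ccc(-c3ccccn3)nc2)[o:5]1>>O=[C:7]=[O:3].c1ccc(-c2cc[c:1]([N:8]=[C:2]=[O:5])cn2)nc1`. The step drawn here, read from left to right, is a loss of carbon dioxide from a dioxazolone to an isocyanate (the Lossen type).

The reactant holds a five-membered ring with one oxygen outside the ring, on a ring carbon. C7 carries that oxygen and is bonded to O3 and O5. C2 is bonded to N8 and O5, and it carries the ring carbon C1 of a pyridine that bears a second pyridine. Reading the two sides of the arrow, one bond forms and three break: C1-N8 forms, while C1-C2, N8-O3 and C7-O5 break. C7 departs with O3 and its outer oxygen as carbon dioxide, and N8, C2 and O5 stay on C1 as the isocyanate. All of that lies open on the page. The page shows no energy and no length at the saddle point, and these are what has to be known: how high is the barrier, how long are the bonds in question, and where along the path does the saddle point stand?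

The forecaster reasoned that the weak nitrogen-oxygen bond would be the natural trigger. It thought that the barrier would come mainly from stretching the ring bonds before the new cumulene bonds develop. It assumed that rings of this type should fragment on moderate heating. At the saddle point C1-C2 should be only slightly stretched beyond a normal single bond from an aryl carbon to a carbon. The bond C7-O5 should be clearly broken but still some way from gone. The forecaster expected the migration of C1 to have hardly begun there. It concluded that most of the bond reorganisation would lie beyond the saddle point and that the transition state would be early.

Now to the energies, and to what they mean here: unless something else is named, an energy here is an electronic energy at ωB97M-V/def2-TZVP on geometries from B3LYP-D3(BJ)/def2-SVP in the gas phase, and a barrier is counted from the minimum at the reactant end of the path. Setting the two ends of the path against each other, the calculation arrives at a reaction energy in electronic energy between the minima at the two ends of the path at ωB97M-V/def2-TZVP//B3LYP-D3(BJ)/def2-SVP in the gas phase that comes to -41.1 kcal/mol. How high does the path climb on the way? The saddle point comes with a 44.5 kcal/mol barrier in electronic energy above the minimum at the reactant end of the path at ωB97M-V/def2-TZVP//B3LYP-D3(BJ)/def2-SVP in the gas phase. The blind forecast of 31.0 kcal/mol for the barrier in electronic energy above the minimum at the reactant end of the path at ωB97M-V/def2-TZVP//B3LYP-D3(BJ)/def2-SVP in the gas phase was 13.5 kcal/mol too low.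

Next, the bond that carries the migrating carbon. The path starts with C1-C2 measuring 1.45 Å at the reactant end of the path and reaches C1-C2 measuring 1.52 Å at the transition state. The forecast of 1.56 Å for C1-C2 was 0.04 Å too long, which counts as a hit.

Across the ring, what has become of the bond at O5? The path has C7-O5 measuring 1.38 Å at the reactant end of the path and C7-O5 measuring 2.13 Å at the transition state. The forecast of 1.75 Å for C7-O5 was 0.38 Å too short.

Two bonds remain to be measured. The nitrogen-oxygen bond appears with N8-O3 measuring 1.40 Å at the reactant end of the path and N8-O3 measuring 1.93 Å at the transition state. The bond that forms stands at C1-N8 measuring 2.14 Å and ends with C1-N8 measuring 1.39 Å at the product end of the path.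

How far has each bond come by the saddle point? The answer needs a second measure, and the charges are IAO charges and the bond orders are of Wiberg's kind, in the IAO basis, at B3LYP-D3(BJ)/def2-SVP. The bond order of C7-O5 at the transition state, 0.20, is smaller than that of N8-O3, 0.35. The bond order of C1-C2 at the transition state, 0.86, is larger than that of N8-O3, 0.35. Two further bonds enter here, with C2-O5 with a bond order of 1.50 at the transition state and O3-C7 with a bond order of 1.67. At one ring oxygen the path has -0.30 e on O5 at the reactant end of the path and -0.47 e on O5 at the transition state. At the other it has -0.21 e on O3 at the reactant end of the path and -0.30 e on O3 at the transition state.

What remains is the place of the saddle point on the path. C7-O5 has made 80% of its change in bond order, and N8-O3 has made 65% of its change in bond order. C1-C2 has made 20% of its change in bond order, and C1-N8 has made 15% of its change in bond order. The path runs in one stage, with a synchronicity of 0.59 at the transition state. On average the four forming and breaking bonds stand at 45% of their change in bond order at the transition state. The blind forecast that the transition state would be early does not hold: the saddle point is central.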